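`O=[C:2]1[O:1][CH2:5][C@H:6]1OC(F)(F)F`

What does one group on C6 do to the barrier for losing carbon dioxide from a four-membered lactone? Look at the two reactions on the board: `O=[C:2]1[O:1][CH2:5][C@H:6]1OC(F)(F)F>>O=[C:2]=[O:1].FC(F)(F)O[CH:6]=[CH2:5]` for the trifluoromethoxy member and `O=[C:2]1[O:1][CH2:5][C@H:6]1C(F)(F)F>>O=[C:2]=[O:1].FC(F)(F)[CH:6]=[CH2:5]` for the trifluoromethyl member. Read the ring atom by atom. O1 is joined to C2 and C5, C6 is joined to C2 and C5, and C2 carries the carbonyl oxygen. Two bonds break, C6-C2 and C5-O1. O1-C2 rises to a double bond in the carbon dioxide that leaves. C6-C5 rises to a double bond in the alkene.

What differs between the two members? One group, the one on C6. The trifluoromethoxy group is bound to C6 through its oxygen, the trifluoromethyl group through its carbon. That places the change directly on an atom that loses a bond. You have three questions now. How far does the barrier move with this swap? Which of the two breaking bonds answers to it? What happens to the charges on the reacting atoms?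

For the energies that come now, barriers are counted from the reactant at its lowest located minimum; unless something else is named they are given in electronic energy, in the gas phase, at ωB97M-V/def2-TZVP//B3LYP-D3(BJ)/def2-SVP. In the calculation, from the trifluoromethoxy member to the trifluoromethyl member the barrier in electronic energy above the reactant at its lowest located minimum at ωB97M-V/def2-TZVP//B3LYP-D3(BJ)/def2-SVP in the gas phase goes down by 4.4 kcal/mol, from 47.6 kcal/mol to 43.2 kcal/mol. Beside it stands a second pair of barriers: the barrier in electronic energy above the reactant at its lowest located minimum at B3LYP-D3(BJ)/def2-SVP in the gas phase for the trifluoromethoxy member, 43.1 kcal/mol, is higher than that for the trifluoromethyl member, 39.9 kcal/mol.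

Now go to the two transition states. Charges are IAO charges and bond orders are Wiberg bond orders in the IAO basis, at B3LYP-D3(BJ)/def2-SVP. Where do they sit on the path? The transition state is central in both members. Take C6-C2 now, the bond at the carbon that carries the group. How far has it come? The share of its change in bond order that C6-C2 has made at the transition state of the trifluoromethyl member, 53%, is larger than that at the transition state of the trifluoromethoxy member, 47%. And C5-O1, the other bond that breaks? The share of its change in bond order that C5-O1 has made at the transition state of the trifluoromethoxy member, 68%, and that at the transition state of the trifluoromethyl member, 66%, are about the same. Inside the trifluoromethoxy member, you can also rank the two bonds: C5-O1 is further along than C6-C2 at the transition state of the trifluoromethoxy member. Where does each step end? The reaction energy in electronic energy between the separate, relaxed molecules of the two sides at ωB97M-V/def2-TZVP//B3LYP-D3(BJ)/def2-SVP in the gas phase for the trifluoromethyl member, -12.0 kcal/mol, is higher than that for the trifluoromethoxy member, -16.4 kcal/mol.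

Now the charges on the reacting atoms. Begin with the carbon that bears the group: the charge on C6 at the transition state of the trifluoromethyl member, -0.32 e, is more negative than that at the transition state of the trifluoromethoxy member, -0.07 e. Then the oxygen that leaves with C2: the charge on O1 at the transition state of the trifluoromethyl member, -0.44 e, is more positive than that at the transition state of the trifluoromethoxy member, -0.47 e. You still need C5, the ring carbon that stays bound to C6: the charge on C5 at the transition state of the trifluoromethoxy member, -0.08 e, is more negative than that at the transition state of the trifluoromethyl member, -0.03 e. Does the charge on C5 at the transition state go along with the barrier here? In this pair the lower barrier in electronic energy above the reactant at its lowest located minimum at ωB97M-V/def2-TZVP//B3LYP-D3(BJ)/def2-SVP in the gas phase goes with the less negative charge on C5 at the transition state.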